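Here is the reaction as drawn: `C[c:5]1[n:3][cH:4][cH:2][n:7][n:8]1.C[C:10](C)=[CH2:6]>>C[C@:5]12[N:3]=[CH:4][C@H:2]([N:7]=[N:8]1)[CH2:6][C:10]2(C)C`. Which groups sit on the reacting atoms? On the azine, you find a methyl group on C5 and a hydrogen on C2; on the alkene, you find two methyl groups on C10 and two hydrogens on C6. As drawn, from left to right, this step is a Diels-Alder reaction of an azine with an alkene.

What exactly is the azine? Walk round its six-membered ring and you meet C5, N3, C4, C2, N7 and N8, which makes three carbons and three nitrogens. C5 and C2 lie across the ring from each other, with N3 and C4 on one side and N8 and N7 on the other. So C5 has a nitrogen on both sides, while C2 has C4 on one side and N7 on the other. The alkene has four carbons, and its double bond joins C10 to the methylene end, C6.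

Which bonds change? Two bonds form: C5-C10 and C2-C6. So the carbon with the two methyl groups joins the ring carbon with the methyl group, and the methylene end joins C2. No bond breaks. C10-C6 drops to a single bond. Around the ring, C5-N8, C5-N3, N7-C2 and C4-C2 each drop to a single bond, while N8-N7 and N3-C4 each rise to a double bond.

What is new in the product, `C[C:10]1(C)[CH2:6][C@@H:2]2[CH:4]=[N:3][C@@:5]1(C)[N:8]=[N:7]2`? It is a bicyclic cage: C5 and C2 are bridgeheads, each with four single bonds, linked by three bridges of two atoms each. C5 and C10 are now neighbouring carbons, and neither bears a hydrogen.

Electronic energies in the gas phase, barriers from the separated molecules; both levels on geometries from B3LYP-D3(BJ)/def2-SVP. From B3LYP-D3(BJ)/def2-SVP to B3LYP-D3(BJ)/def2-TZVP this step's barrier goes from 18.7 kcal/mol to 23.0 kcal/mol: by +4.3 kcal/mol. For that change the class's median is +4.3 kcal/mol over 221 steps computed alike; eight of ten lie between +3.6 kcal/mol and +5.5 kcal/mol; this step lies inside that span. For a next step of this class computed alike: add the class's median to the barrier at B3LYP-D3(BJ)/def2-SVP and allow for 1.2 kcal/mol: so near the sum came to the barrier at B3LYP-D3(BJ)/def2-TZVP in eight of ten or more of these steps. For this step too the sum came within the allowance: 23.0 kcal/mol, 0.0 kcal/mol from its barrier at B3LYP-D3(BJ)/def2-TZVP.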